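`C=C(C[CH:5]([OH:2])[CH3:7])[C:9](N)=[O:8]`

Let us start with the bonds that have to be made and broken. C9-O2 forms and O8-H7 forms; C7-H7 breaks and C5-O2 breaks. We draw the starting material, `C=C(C[CH:5]([OH:2])[CH3:7])[C:9](N)=[O:8]`, and find these atoms on it. O2 is the oxygen of the hydroxyl group on C5, and C7 is the methyl carbon next to C5, carrying H7. C9 is the amide carbon and O8 its carbonyl oxygen. A methylene group and the carbon of the terminal alkene link C5 to C9.

Now we follow what the step asks of each atom. The hydroxyl group leaves C5 and ends up on C9. H7 leaves C7 and ends up on O8. C9-O8 drops to a single bond, and C5-C7 rises to a double bond. What we get is `C=C(C[CH:5]=[CH2:7])[C:9](N)([OH:8])[OH:2]`: C9 now bears the amino group and two hydroxyl groups, and C5 and C7 make up a new terminal alkene.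

If we walk around the atoms involved, C9, O2, C5, C7, H7, O8 and back to C9, we see the shape of the saddle point: the reacting atoms form a ring of six atoms there.

So we have two questions on the board. How high is the barrier for all of this in the same step? And how does that number differ from one level to another, when the structures are kept as they were optimised?

A word on conventions comes now: what follows is electronic energy at B3LYP-D3(BJ)/def2-SVP in the gas phase wherever nothing else is named, with each barrier counted from the minimum at the reactant end of the path. For the climb at the geometry's own level, the calculation finds a 75.0 kcal/mol barrier in electronic energy above the minimum at the reactant end of the path at B3LYP-D3(BJ)/def2-SVP in the gas phase. The energy between the two ends comes out as a reaction energy of 30.9 kcal/mol in electronic energy between the minima at the two ends of the path at B3LYP-D3(BJ)/def2-SVP in the gas phase.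

Next we take the other two levels in turn. The first of them yields a 78.9 kcal/mol barrier in electronic energy above the minimum at the reactant end of the path at M06-2X/def2-TZVP//B3LYP-D3(BJ)/def2-SVP in the gas phase. As for the shift, set against B3LYP-D3(BJ)/def2-SVP, M06-2X/def2-TZVP//B3LYP-D3(BJ)/def2-SVP raises the barrier, counted from the minimum at the reactant end of the path, by 3.8 kcal/mol, both in electronic energy in the gas phase. For the two ends this level has a reaction energy of 25.0 kcal/mol in electronic energy between the minima at the two ends of the path at M06-2X/def2-TZVP//B3LYP-D3(BJ)/def2-SVP in the gas phase.

Then the remaining level, where we find a 76.1 kcal/mol barrier in electronic energy above the minimum at the reactant end of the path at ωB97M-V/def2-TZVP//B3LYP-D3(BJ)/def2-SVP in the gas phase. Here, set against B3LYP-D3(BJ)/def2-SVP, ωB97M-V/def2-TZVP//B3LYP-D3(BJ)/def2-SVP raises the barrier, counted from the minimum at the reactant end of the path, by 1.1 kcal/mol, both in electronic energy in the gas phase. Its value for the two ends is a reaction energy of 25.9 kcal/mol in electronic energy between the minima at the two ends of the path at ωB97M-V/def2-TZVP//B3LYP-D3(BJ)/def2-SVP in the gas phase.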